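`Fc1ccc([C:8]#[N+:5][N-:2][C:4](c2ccccc2)=[O:6])cc1`

A para-fluorophenyl group sits on C8 and a phenyl group on C4 in the reaction `Fc1ccc([C:8]#[N+:5][N-:2][C:4](c2ccccc2)=[O:6])cc1>>Fc1ccc(-[c:8]2[o:6][c:4](-c3ccccc3)[n:2][n:5]2)cc1`. The step drawn here, read from left to right, is a ring closure of an N-acyl nitrile imine to a 1,3,4-oxadiazole. The reacting atoms form an open chain in the reactant, in the order C8, N5, N2, C4, O6. C8 is triply bonded to N5, and its only other neighbour is the ipso carbon of the fluorinated ring. N5 carries a formal positive charge and N2 a formal negative charge, on adjacent atoms. N2 is singly bonded to C4, which bears the phenyl group and a double bond to O6. O6 has C4 as its sole neighbour and ends the chain. The product is an isomer of the reactant, a five-membered ring of two carbons, two nitrogens and one oxygen, with no formal charge on any atom. C8-O6 forms between the two chain ends, and this one new bond closes the ring. C4-O6 drops to a single bond. N2-C4 rises to a double bond. C8-N5 drops from a triple bond to a double bond. O6 thereby has two carbon neighbours, C4 and C8, and N5 and N2 each have two ring neighbours with no substituent. A solvent model enters by single points alone, on the geometries optimised in the gas phase; one level serves throughout, B3LYP-D3(BJ)/def2-SVP, and the energies are electronic; each barrier stands above the reactant at its lowest located minimum. For this step a barrier of 6.4 kcal/mol in the gas phase stands beside one of 7.3 kcal/mol in a conductor-like polarizable continuum model of toluene; the shift with the change of medium is +0.9 kcal/mol. Among the steps counted for the class, 134 in all, a median shift of +0.8 kcal/mol is found, and a span of +0.3 kcal/mol to +1.0 kcal/mol for eight of ten; this step, itself counted, lies within that span. For a further step that belongs to this class, the barrier in the conductor-like model of toluene is estimated as the one in the gas phase plus 0.8 kcal/mol, plus or minus 0.5 kcal/mol, the span's greatest distance from the median; the margin takes up the spread of the shift: how near a continuum model comes to a real solvent is another matter; more than half of the median shift is margin here (0.5 kcal/mol of 0.8 kcal/mol): the direction carries to a further step, the size much less so. Worked through for this step, 6.4 kcal/mol plus 0.8 kcal/mol equals 7.2 kcal/mol, beside 7.3 kcal/mol computed in the conductor-like model of toluene; the gap, 0.1 kcal/mol, lies inside the margin; with nothing added the gap would be 0.9 kcal/mol.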